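The question is what must happen in `O=C[C:9]#[C:5][CH2:2][O:7][CH:1]=[CH2:8]>>O=C[C:9]([CH2:8][CH:1]=[O:7])=[C:5]=[CH2:2]` for C8-C9 to be made and O7-C2 to be broken. The step drawn here, read from left to right, is a propargyl Claisen-type [3,3]-sigmatropic rearrangement to an allene. C8-C9 forms and O7-C2 breaks: these are the one bond made and the one bond broken. The reactant is an open chain with an ether oxygen, O7, between two carbons. On one side of O7 stands the vinyl unit: C1 bears one hydrogen and is double-bonded to C8, a methylene end with two hydrogens. On the other side stands C2, a methylene carbon with two hydrogens, joined to C5. C5 bears no hydrogen and is triply bonded to C9, and C9 carries the formyl group, which is drawn the same on both sides of the reaction. Read along the chain, C8, C1, O7, C2, C5 and C9 are six consecutive atoms, and the two ends of this stretch, C8 and C9, are the atoms that become bonded. At the saddle point these reacting atoms form a ring of six atoms. Four bonds of the chain change order as drawn. C1-O7 rises to a double bond. C2-C5 rises to a double bond. C8-C1 drops to a single bond. C5-C9 drops from a triple to a double bond. The product holds two new units: an allene running from C9 through C5 to C2, with C2 as its methylene end, and an aldehyde at C1, with O7 as its oxygen. C9 now bears the formyl group and the methylene carbon C8, which links it to that aldehyde. B3LYP-D3(BJ)/def2-SVP, gas phase, for energies, geometries and harmonic frequencies alike; in this class one molecule passes through the saddle point, and both barriers count from the reactant at its lowest located minimum. Vibrations keep half a quantum each even at absolute zero: the zero-point energy; its change on the way to the saddle point goes into the barrier. 21.9 kcal/mol in electronic energy, 21.2 kcal/mol with zero-point energy: a correction of -0.7 kcal/mol. In the 177 reactions counted for this class the median correction is -1.8 kcal/mol, four in five from -2.0 kcal/mol to -1.1 kcal/mol. What to try on a further reaction of the class: take off 1.8 kcal/mol, allow a margin of 0.7 kcal/mol; at least four cases in five stayed inside that. For this reaction the median correction gives 20.1 kcal/mol, the computed barrier 21.2 kcal/mol: a gap of 1.1 kcal/mol, outside the margin.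

How often such an estimate holds was counted on some computed cases of the class; for further cases it may hold less often.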